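Which bonds are made and which are broken in `O=[C:1]=[CH:5]Cl.C1[CH:2]=[CH:4]1>>O=[C:1]1[C@@H:5](Cl)[C@@H:4]2C[C@H:2]12`?

As drawn, from left to right, this step is a [2+2] cycloaddition of a ketene with an alkene to a cyclobutanone. Two bonds have to be made: C5-C4 and C1-C2. Each of them joins a carbon of one molecule to a carbon of the other. The drawing shows no bond breaking outright. Two double bonds are affected: C5-C1 drops to a single bond, and C2-C4 drops to a single bond.

Now take the two molecules in turn. The ketene is `O=[C:1]=[CH:5]Cl`. Its oxygen is doubly bonded to C1, and C1 is doubly bonded to C5, so C1 carries two double bonds and bears no hydrogen. C5 bears one hydrogen and the chlorine. The carbon-oxygen double bond stands on both sides of the arrow, drawn the same.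

The alkene is `C1[CH:2]=[CH:4]1`, a three-membered ring. C2 and C4 are the two carbons of its double bond, and each bears one hydrogen. An unlabelled methylene carbon closes the ring between them, and nothing else is attached to this ring.

The labels fix the pairing of the four reacting carbons. C1, the central carbon of the ketene, is joined to C2, and C5, the carbon with the chlorine, is joined to C4.

What is new in `O=[C:1]1[C@@H:5](Cl)[C@@H:4]2C[C@H:2]12` is a four-membered ring of C1, C5, C4 and C2, which shares the C2-C4 bond with the three-membered ring kept from the alkene. C1 now bears the oxygen as a ketone carbon between C5 and C2. C5 bears the chlorine and one hydrogen, and C2 and C4 each keep one hydrogen and the methylene carbon. The drawing fixes the configuration at C5, C4 and C2.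

In this class two molecules meet at the saddle point; level, geometries and harmonic frequencies: B3LYP-D3(BJ)/def2-SVP; ideal gases, 298.15 K, 1 atm each; barriers count from the separated molecules. The Gibbs free energy of activation is the electronic barrier plus the changes in zero-point energy and thermal enthalpy, plus the entropy term, which is minus the temperature times the change in entropy. A correction of +12.9 kcal/mol leads from 9.0 kcal/mol in electronic energy to 21.9 kcal/mol in free energy. Two molecules become one unit at the saddle point, so free motion turns into vibration: the entropy term alone comes to +12.3 kcal/mol. 86 reactions of the class are counted: their median correction is +14.1 kcal/mol, and four of five run from +12.9 kcal/mol to +14.9 kcal/mol; here it lies at the lower end of that range. For a further reaction of the class: its electronic barrier plus 14.1 kcal/mol, margin 1.2 kcal/mol: enough in at least four of five counted reactions. This reaction's own sum, 23.1 kcal/mol, misses the computed 21.9 kcal/mol by 1.2 kcal/mol: inside the margin.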